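Both reactions share one reacting core and one partner, `C[S:6][OH:3]`, and this discussion concerns a single exchange of group on the other molecule. The step as drawn for the first case is `CC(C)(c1cccc(Cl)c1)[C:4]#[CH:2].C[S:6][OH:3]>>CC(C)(c1cccc(Cl)c1)/[CH:4]=[CH:2]/[S@:6](C)=[O:3]`. Across the terminal triple bond between C4 and C2, C4-H3 forms, C2-S6 forms and O3-H3 breaks. Sulfur S6 keeps its methyl group and its bond to O3, and the hydrogen H3 travels from O3 to C4.

The carbon attached to C4 carries two methyl groups in both reactions, along with a third substituent, and that substituent is the one difference. In `[CH:2]#[C:4]C(C)(C)c1cccc(Cl)c1` it is a benzene ring with a chlorine in the meta position, the 3-chlorophenyl member. In `[CH:2]#[C:4]C(C)(C)C(=O)C(F)(F)F` it is a carbonyl carbon bonded to a trifluoromethyl group, the trifluoroacetyl member. Each group is bonded to the neighbour of C4, and none of its atoms gains or loses a bond.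

What does this exchange do to the barrier? Does it reach C4-H3, the forming bond nearest to it, and does it reach C2-S6 at the terminal carbon? Where does the step end?

Here the level is ωB97M-V/def2-TZVP//B3LYP-D3(BJ)/def2-SVP in the gas phase, energies are told in electronic energy and a barrier is measured from the separated molecules, save where something else is named. In the calculation, going from the 3-chlorophenyl member to the trifluoroacetyl member lowers the barrier in electronic energy above the separated molecules at ωB97M-V/def2-TZVP//B3LYP-D3(BJ)/def2-SVP in the gas phase by 2.1 kcal/mol, from 14.7 kcal/mol to 12.6 kcal/mol.

Now the two saddle points. The bond orders are of Wiberg's kind, in the IAO basis and the charges are IAO charges, at B3LYP-D3(BJ)/def2-SVP. The transition state is early in both members.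

The changed group stands on the neighbour of C4. The next bonds to ask about are C4-H3 and O3-H3, the two that share H3. At the transition state of the 3-chlorophenyl member, O3-H3 and C4-H3 are about equally far along, and at the transition state of the trifluoroacetyl member, O3-H3 and C4-H3 are about equally far along.

What of C2-S6, the new bond at the terminal carbon? At the transition state of the trifluoroacetyl member, C4-H3 is less advanced than C2-S6, and C2-S6 is further along than O3-H3 at the transition state of the trifluoroacetyl member.

How do the bonds and the five reacting atoms compare, member against member? The two members are about the same in the share of its change in bond order that C4-H3 has made, the share of its change in bond order that C2-S6 has made, the share of its change in bond order that O3-H3 has made, the charge on C4, the charge on C2, the charge on S6, the charge on O3 and the charge on H3, all at the transition state.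

And where does each step end? The reaction energy in electronic energy between the separate, relaxed molecules of the two sides at ωB97M-V/def2-TZVP//B3LYP-D3(BJ)/def2-SVP in the gas phase for the 3-chlorophenyl member, -31.3 kcal/mol, and that for the trifluoroacetyl member, -32.1 kcal/mol, are about the same.

A second reading of the pair of barriers closes the case: the barrier in electronic energy above the separated molecules at B3LYP-D3(BJ)/def2-SVP in the gas phase for the 3-chlorophenyl member, 8.5 kcal/mol, is higher than that for the trifluoroacetyl member, 6.4 kcal/mol.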